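In `COC(=O)[N-:4]/[N+:5](C)=[N:2]/C` three nitrogens stand in a chain: N4 carries the formal negative charge and the methoxycarbonyl group, the central N5 carries the formal positive charge and a methyl group, and N2 carries a methyl group and is joined to N5 by a double bond. In `CS[C:8]#[C:6]C` the triple bond C6-C8 has a methyl group on C6 and, on C8, a methylthio group attached through its sulfur. The reaction as drawn takes these two molecules to `COC(=O)[N:4]1[N:5](C)[N:2](C)[C:6](C)=[C:8]1SC`. Reading the ends of the chain against the ends of the triple bond, N2 bonds to C6 and N4 bonds to C8. The carbon with the methyl group thus stands next to the methyl-bearing end of the chain, and the carbon with the sulfur stands next to the nitrogen with the methoxycarbonyl group. The product has a ring of five atoms, made up of N4, N5, N2, C6 and C8. Each atom keeps its substituent. Each ring nitrogen has three single bonds: N4 to N5, C8 and the carbonyl carbon; N5 to N4, N2 and its methyl group; N2 to N5, C6 and its methyl group. The formal charges of the chain are absent from the drawn product, and C6 and C8 are joined by a double bond inside the ring. What is the height of the barrier to this ring closure? Energies are electronic, at B3LYP-D3(BJ)/def2-SVP; the barrier is counted from the complex of the two partners; each number in a solvent rests on single points at the gas-phase geometries and is set against the gas phase; 0.5 kcal/mol or less counts as about the same. The calculation gives a barrier of 18.1 kcal/mol in the gas phase. At that saddle point the reacting atoms form a ring of five atoms. In the conductor-like model acetonitrile raises the barrier by 0.5 kcal/mol and toluene raises it by 0.3 kcal/mol: both count as about the same as in the gas phase. In SMD acetonitrile raises the barrier by 0.1 kcal/mol and toluene lowers it by 0.5 kcal/mol: both count as about the same as in the gas phase. Between the conductor-like model and SMD the barrier differs most for toluene: by 0.8 kcal/mol, SMD's being the lower. By charge is meant the IAO charge. The labelled atoms are the nitrogens N2, N5 and N4 and the carbons C6 and C8: N2-C6 and N4-C8 form, N2-N5 drops to a single bond, and C6-C8 drops to a double bond. The labelled atoms bear 0.26 e less charge, whatever its sign, at the transition state than at the reactant end of the path. Take 100 steps computed alike whose labelled atoms bear over 0.10 e less charge, signs aside, at the transition state: acetonitrile in the conductor-like model lowers the barrier in 31 of them, leaves it about the same in 35 and raises it in 34; this step is among the 35 with about the same barrier; in SMD acetonitrile leaves this step's barrier about the same.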